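Take nothing on trust, and begin with what is drawn. The first reaction is `CC(N)(C[CH:9](C)[CH3:6])[C:1](C)=[O:4]>>CC(N)(C[C:9](C)=[CH2:6])[CH:1](C)[OH:4]`, and the second reaction is `C[C:11](C[C:2](=O)[O:7]N)=[O:12]>>C[C@@:11]1([O:7]N)C[C:2](=O)[O:12]1`. Both arrows can be checked atom by atom, and a careful reader checks them before believing a single figure.

Start with the first reaction. What goes in is `C[C:1](=[O:4])C(C)(N)C[CH:9](C)[CH3:6]`, a ketone on a branched open chain. The carbonyl carbon C1 carries a methyl group and is double-bonded to O4. Beside C1 stands a carbon that bears a methyl group, an amino group and a methylene link, with no hydrogen of its own. The methylene link leads out to C9, the branching carbon of the side chain. C9 holds H9 and two methyl groups, and one of these is C6, with H6 among its three hydrogens. Count the hydrogens off the drawing: four methyl groups give twelve, the methylene link two, the amino group two and C9 one, seventeen bonds to hydrogen in all.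

Now the changes, one by one. C9-H9 breaks and C1-H9 forms, which carries H9 from the tip of the side chain onto the carbonyl carbon. C6-H6 breaks and O4-H6 forms, which carries H6 from the methyl end onto the carbonyl oxygen. C9-C6 rises to a double bond. C1-O4 drops to a single bond. That makes two bonds that form, two that break and two that change order. The product, `[CH2:6]=[C:9](C)CC(C)(N)[CH:1](C)[OH:4]`, holds what the reactant lacked: a hydroxyl group at O4 on C1, with H9 on the same carbon, and a carbon-carbon double bond at the end of the side chain. The ketone group is gone. The amino group and the carbon that bears it stand untouched, and the chain stays in one piece, with no ring in either structure. At the saddle point C1, H9, C9, C6, H6 and O4 stand in a ring of six atoms.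

Each barrier is counted from the minimum at the reactant end of the path; all stand at ωB97M-V/def2-TZVP on geometries from B3LYP-D3(BJ)/def2-SVP in the gas phase. A frequency calculation at B3LYP-D3(BJ)/def2-SVP gives the zero-point and thermal terms; the temperature is 298.15 K. For the first reaction, in kcal/mol: 62.7 in electronic energy, 59.0 with zero-point energy, 58.0 as an enthalpy, 60.9 as a free energy (harmonic, 1 atm), 60.3 as a free energy (low modes after Grimme, 1 M).

Turn now to the second reaction and test its drawing the same way. What goes in is `C[C:11](=[O:12])C[C:2](=O)[O:7]N`, an open chain of four carbons with two carbonyl groups. C11 is a ketone carbon: it carries a methyl group and is double-bonded to O12. A methylene link joins C11 to C2. C2 is a carbonyl carbon too, with an unlabelled oxygen double-bonded to it and O7 single-bonded to it. O7 in turn bears an amino group, through an oxygen-nitrogen bond that the arrow leaves alone. Count the hydrogens here too: three on the methyl group, two on the methylene link and two on the nitrogen, seven in all, and each stays on its atom.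

Now the changes. C2-O7 breaks and C11-O7 forms, which hands O7 and its amino group across from C2 to C11. C2-O12 forms, which ties the old ketone oxygen to C2. C11-O12 drops to a single bond. The product, `C[C@@:11]1([O:7]N)C[C:2](=O)[O:12]1`, holds what the reactant lacked: a ring of four atoms, made up of C11, the methylene carbon, C2 and O12. C11 now bears four different groups, namely the methyl group, O7 with its amino group, O12 and the methylene link, and the drawing fixes its configuration. Keep that ring apart from the ring of reacting atoms: at the saddle point C2, O7, C11 and O12 stand in a ring of four atoms.

The barrier of the second reaction, kind by kind, in kcal/mol: 60.9 (electronic energy), 59.9 (with zero-point energy), 59.1 (enthalpy), 62.2 (free energy, harmonic, 1 atm), 61.4 (free energy, low modes after Grimme, 1 M).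

Both reactants stand alone on the left of their arrows. From 1 atm to 1 M neither free-energy barrier moves: in each reaction one species becomes one saddle point. The low modes' treatment after Grimme moves the first reaction's barrier by about -0.6 and the second's by about -0.9 kcal/mol in the last step, apart from the standard state.

Back to the two drawings, to see what they share and where they part. Each reactant is an open chain with a ketone group whose carbon carries a methyl group, and each bears an amino group. Each product keeps every heavy atom of its reactant. In each reaction a carbon-oxygen double bond of that ketone ends as a single bond. The first reactant has ten heavy atoms and the second has eight. The first reactant holds its amino group on carbon, the second on oxygen. In the first reaction the atoms that move are hydrogens; in the second reaction the atom that moves is an oxygen, with the amino group riding on it. The first product is an open chain with an alcohol and an alkene, and the second is a ring with a carbonyl group still on it. The rings of reacting atoms have six members in the first reaction and four in the second. A sceptic keeps that whole list in view.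

Side by side, one or more of the bonds that form or break in the first reaction end at a hydrogen atom, in the second reaction none does; both start from one molecule and end as one; the two are paired because their electronic barriers lie within 5.0 kcal/mol, their heavy atoms within three, they share no molecule and are not of one class. In electronic energy the first reaction's barrier is the higher by 1.8 kcal/mol; in free energy (low modes after Grimme, 1 M) the second reaction's is, by 1.1 kcal/mol: the order has turned round. Zero-point energy gives -2.7, the step to enthalpy -0.2, the step to free energy -0.2 and the last step +0.2 kcal/mol to the first reaction's barrier less the second's: in sum -2.9 kcal/mol, from +1.8 kcal/mol in electronic energy to -1.1 kcal/mol in free energy (low modes after Grimme, 1 M); a plus raises the first reaction's barrier against the second's. The largest of the four parts is that of zero-point energy; that step leads in 74 of every 100 pairs of this kind (a hydrogen at the changing bonds in one reaction alone; both from one molecule to one) drawn as this one is, computed alike, in which one step leads at all. Adding zero-point energy moves the first reaction's barrier by -3.7 and the second reaction's by -1.0 kcal/mol: the first reaction's step is the lower by 2.7 kcal/mol.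

C9-H9 sits on the branching carbon at the outer end of the side chain, the carbon that carries the methyl groups. Above 2,500 cm-1 the first reaction has seventeen modes in the reactant and fifteen at the saddle point, the second seven and seven; in both the first count equals the number of bonds to hydrogen atoms; in the first reaction two bonds to hydrogen break, C9-H9 and C6-H6, and two such modes are missing at the saddle point; in the second reaction none breaks and none is missing. For the stretches of the bonds to hydrogen and for everything else, the modes above 2,500 cm-1 move the first reaction's barrier by -8.8 and the second's by 0.0 kcal/mol: the first reaction's part is the lower by 8.8 kcal/mol; all other modes together move the first's by +5.1 and the second's by -1.0 kcal/mol. Setting the hydrogen shuttle of the first reaction beside the oxygen exchange of the second, in this pair, as in 79 of 100 of its kind, the lower zero-point step is that of the reaction with a hydrogen among the atoms whose bonds form or break; here every pair of the kind is counted, whichever step leads, and only the two zero-point steps are compared. The modes above 2,500 cm-1 are the stretches of the bonds to hydrogen; in the first reaction the two bonds to hydrogen that break have no such stretch at the saddle point, and these stretches' zero-point energy comes off the barrier; all other modes together take back 6.1 kcal/mol of the 8.8 kcal/mol that the modes above 2,500 cm-1 put between the two zero-point steps.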